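`COC(=O)[CH:3]=[N+:2]=[N-:5].CCN=[C:8]=[S:9]`

Five reacting atoms, C3, N2, N5, S9 and C8, make up the ring of the transition state in `COC(=O)[CH:3]=[N+:2]=[N-:5].CCN=[C:8]=[S:9]>>CC/N=[C:8]1\[C@H:3](C(=O)OC)[N:2]=[N:5][S:9]1`. On the left, C3 carries the ester group and one hydrogen and is bound to N2, which is bound in turn to the terminal N5. In the other molecule, C8 stands between S9 and the nitrogen that bears the ethyl group. C3-C8 and N5-S9 are the two new bonds. C3-N2 drops to a single bond; C8-S9 drops to a single bond. The product, as drawn, is a five-membered ring of two carbons, two nitrogens and one sulfur, with the ester group on C3 and the ethylimino group on C8.

The step drawn here, read from left to right, is a 1,3-dipolar cycloaddition of a diazo compound to an isothiocyanate.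

How high is the saddle point of this step? That question has several correct answers. What does each kind of energy make of the barrier, and from which starting point is it counted?

The setting, unless another is named: electronic energy, ωB97M-V/def2-TZVP//B3LYP-D3(BJ)/def2-SVP, the gas phase, with a barrier measured from the separated molecules. For this convention, the calculation places the saddle point at a barrier of 26.2 kcal/mol at ωB97M-V/def2-TZVP//B3LYP-D3(BJ)/def2-SVP in the gas phase, in electronic energy, above the separated molecules.

The vibrational terms enter next. The barrier, counted from the separated molecules, moves by 0.6 kcal/mol when electronic energy with zero-point energy takes the place of electronic energy at B3LYP-D3(BJ)/def2-SVP in the gas phase: the two values count as about the same. The following entry on the ladder is a barrier of 26.3 kcal/mol at ωB97M-V/def2-TZVP//B3LYP-D3(BJ)/def2-SVP in the gas phase, in enthalpy, above the separated molecules. The barrier, counted from the separated molecules, moves by 0.1 kcal/mol when enthalpy takes the place of electronic energy at B3LYP-D3(BJ)/def2-SVP in the gas phase: the two values count as about the same.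

Free energy comes after that, and the saddle point now stands at a barrier of 40.1 kcal/mol at ωB97M-V/def2-TZVP//B3LYP-D3(BJ)/def2-SVP in the gas phase, in free energy (harmonic, 1 atm), above the separated molecules. The barrier, counted from the separated molecules, rises by 13.9 kcal/mol when free energy (harmonic, 1 atm) takes the place of electronic energy at B3LYP-D3(BJ)/def2-SVP in the gas phase. The treatment of the low modes gives a barrier of 40.6 kcal/mol at ωB97M-V/def2-TZVP//B3LYP-D3(BJ)/def2-SVP in the gas phase, in free energy (low modes after Grimme, 1 atm), above the separated molecules.

One choice remains within free energy. The standard state of a free energy for a dissolved species is a fixed concentration, the reference that takes the place of a fixed gas pressure. On that reference, the harmonic treatment gives a barrier of 38.2 kcal/mol at ωB97M-V/def2-TZVP//B3LYP-D3(BJ)/def2-SVP in the gas phase, in free energy (harmonic, 1 M), above the separated molecules. The treatment of the low modes then gives a barrier of 38.7 kcal/mol at ωB97M-V/def2-TZVP//B3LYP-D3(BJ)/def2-SVP in the gas phase, in free energy (low modes after Grimme, 1 M), above the separated molecules.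

Every count so far began at the separated molecules. The two partners also form a complex, the minimum at the reactant end of the path, and that minimum is a second zero. Counted from it, the step has a barrier of 33.2 kcal/mol at ωB97M-V/def2-TZVP//B3LYP-D3(BJ)/def2-SVP in the gas phase, in electronic energy, above the complex of the two partners. The free-energy count from the same zero comes to a barrier of 36.1 kcal/mol at ωB97M-V/def2-TZVP//B3LYP-D3(BJ)/def2-SVP in the gas phase, in free energy (harmonic, 1 atm), above the complex of the two partners.

How far apart do the two zeros lie? Counted from the complex of the two partners the barrier in electronic energy at B3LYP-D3(BJ)/def2-SVP in the gas phase is 9.2 kcal/mol higher than counted from the separated molecules. The depth of the complex is no sharp number here: in a double-zeta basis close partners borrow each other's basis functions, and that lowers both the complex and the transition state by a few kcal/mol against the separated molecules.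

What remains is where the step leads, the closed ring of the product.

The step has a reaction energy of 10.5 kcal/mol at B3LYP-D3(BJ)/def2-SVP in the gas phase, in electronic energy, between the minima at the two ends of the path. It has a reaction energy of 1.2 kcal/mol at ωB97M-V/def2-TZVP//B3LYP-D3(BJ)/def2-SVP in the gas phase, in electronic energy, between the minima at the two ends of the path.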